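Which number do I quote as the barrier of this step, when one saddle point seems to carry several?

Let us begin with the drawing, since every number belongs to these structures: `COC(=O)[N+:1](=[O:9])[O-:5].CO[CH:8]=[CH2:6]>>COC(=O)[N:1]1[O:9][CH2:6][C@H:8](OC)[O:5]1`. On the left, N1 carries the methoxycarbonyl group and two oxygens, and it has a formal positive charge. O9 is drawn with a double bond to N1, while O5 is drawn with a single bond and a formal negative charge. In the other molecule, C8 carries the methoxy group and C6 is a bare methylene end. The step drawn here, read from left to right, is a 1,3-dipolar cycloaddition of a nitro compound to an alkene. Two bonds form, O9-C6 and O5-C8. O9-N1 drops to a single bond, and C6-C8 drops to a single bond. The product has a five-membered ring of N1, O9, C6, C8 and O5. The transition state is exo, and its reacting atoms form a ring of five.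

Now the questions. How high is the saddle point above the starting molecules? How far does that figure move when we change the kind of energy? What do other levels give on the same geometries, and what does a solvent continuum do?

We need a convention before the first energy: the level is ωB97M-V/def2-TZVP//B3LYP-D3(BJ)/def2-SVP in the gas phase and the energies are given in electronic energy, unless something else is named; a barrier is counted from the separated molecules. On that footing, the step has a barrier of 23.4 kcal/mol in electronic energy above the separated molecules at ωB97M-V/def2-TZVP//B3LYP-D3(BJ)/def2-SVP in the gas phase.

Let us walk away from the bare electronic energy one term at a time. Zero-point energy is the vibrational energy that a molecule keeps even at absolute zero. With that term included, the calculation puts the step at a barrier of 24.2 kcal/mol in electronic energy with zero-point energy above the separated molecules at ωB97M-V/def2-TZVP//B3LYP-D3(BJ)/def2-SVP in the gas phase. Enthalpy is the next kind, and there the step has a barrier of 23.6 kcal/mol in enthalpy above the separated molecules at ωB97M-V/def2-TZVP//B3LYP-D3(BJ)/def2-SVP in the gas phase.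

Free energy comes in four forms here, depending on the treatment of the low modes and on the standard state. The harmonic treatment gives a barrier of 37.2 kcal/mol in free energy (harmonic, 1 atm) above the separated molecules at ωB97M-V/def2-TZVP//B3LYP-D3(BJ)/def2-SVP in the gas phase. Handling the low modes after Grimme gives a barrier of 37.5 kcal/mol in free energy (low modes after Grimme, 1 atm) above the separated molecules at ωB97M-V/def2-TZVP//B3LYP-D3(BJ)/def2-SVP in the gas phase. The standard state is the remaining choice, and it brings a barrier of 35.3 kcal/mol in free energy (harmonic, 1 M) above the separated molecules at ωB97M-V/def2-TZVP//B3LYP-D3(BJ)/def2-SVP in the gas phase, beside a barrier of 35.6 kcal/mol in free energy (low modes after Grimme, 1 M) above the separated molecules at ωB97M-V/def2-TZVP//B3LYP-D3(BJ)/def2-SVP in the gas phase.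

Next, let us return to electronic energy and vary the level of theory. Keeping the structures of the saddle point and of the minima on both sides as B3LYP-D3(BJ)/def2-SVP gave them, the barrier in electronic energy above the separated molecules in the gas phase is 17.2 kcal/mol at B3LYP-D3(BJ)/def2-SVP, 23.7 kcal/mol at M06-2X/def2-TZVP, 17.5 kcal/mol at PBE0-D3(BJ)/def2-SVP and 23.4 kcal/mol at ωB97M-V/def2-TZVP. Measured against the level of the geometry, in electronic energy in the gas phase, the change from B3LYP-D3(BJ)/def2-SVP to M06-2X/def2-TZVP//B3LYP-D3(BJ)/def2-SVP raises the barrier, counted from the separated molecules, by 6.5 kcal/mol. The third comparison is this: in electronic energy in the gas phase, the change from B3LYP-D3(BJ)/def2-SVP to PBE0-D3(BJ)/def2-SVP//B3LYP-D3(BJ)/def2-SVP moves the barrier, counted from the separated molecules, by 0.3 kcal/mol, which counts as about the same.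

Solvent comes last, in four continuum treatments. Going from the gas phase to a conductor-like polarizable continuum model of acetonitrile at B3LYP-D3(BJ)/def2-SVP, in electronic energy, moves the barrier, counted from the separated molecules, by 0.2 kcal/mol, which counts as about the same. With the other model of that solvent, going from the gas phase to the SMD (solvation model based on density) continuum model of acetonitrile at B3LYP-D3(BJ)/def2-SVP, in electronic energy, moves the barrier, counted from the separated molecules, by 0.2 kcal/mol, which counts as about the same. For the second solvent, going from the gas phase to a conductor-like polarizable continuum model of toluene at B3LYP-D3(BJ)/def2-SVP, in electronic energy, moves the barrier, counted from the separated molecules, by 0.2 kcal/mol, which counts as about the same. With its other model, going from the gas phase to the SMD (solvation model based on density) continuum model of toluene at B3LYP-D3(BJ)/def2-SVP, in electronic energy, moves the barrier, counted from the separated molecules, by 0.3 kcal/mol, which counts as about the same.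

Finally, the step leads to the five-membered ring. The calculation shows a -15.3 kcal/mol reaction energy in electronic energy between the minima at the two ends of the path at ωB97M-V/def2-TZVP//B3LYP-D3(BJ)/def2-SVP in the gas phase. The path also has a -7.0 kcal/mol reaction energy in electronic energy between the minima at the two ends of the path at B3LYP-D3(BJ)/def2-SVP in the gas phase.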